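Read off the drawing, the hydrogen member `[CH:9](=[N:4]\c1ccccc1)/[O:2][c:1]1ccccc1` has a phenyl ring bonded through its carbon C1 to O2; O2 is bonded to C9, which carries one hydrogen, and C9 is double-bonded to N4, which bears a second phenyl ring. The ring on O2 moves to N4 in this step: C1-N4 forms and C1-O2 breaks. C9-N4 drops to a single bond and O2-C9 rises to a double bond. The product is `[O:2]=[CH:9][N:4](c1ccccc1)[c:1]1ccccc1`. The nitro member `O=[N+]([O-])c1cc[c:1]([O:2]/[CH:9]=[N:4]/c2ccccc2)cc1` differs in one group: a nitro group on the ring carbon para to C1. This group stands neither on a reacting atom nor next to one; its place is across the ring from C1. The ring on N4 is the same in both members.

From these structures one would expect N4 to attack C1 within the molecule, as in a nucleophilic substitution at a ring, and negative charge should collect on the ring under attack. The forecaster reasoned that a para nitro group would spread this charge. It expected the group to make C1 more electrophilic toward N4. It also expected the group to ease the negative charge on O2 as the carbon-oxygen bond stretches. The forecaster concluded that the nitro member should have the lower barrier, and it judged that the gap between the two barriers should be pronounced.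

What follows is electronic energy at ωB97M-V/def2-TZVP on geometries from B3LYP-D3(BJ)/def2-SVP in the gas phase wherever nothing else is named, with each barrier counted from the reactant at its lowest located minimum. The blind forecast that the nitro member would have the lower barrier holds: the barrier in electronic energy above the reactant at its lowest located minimum at ωB97M-V/def2-TZVP//B3LYP-D3(BJ)/def2-SVP in the gas phase for the nitro member, 40.4 kcal/mol, is lower than that for the hydrogen member, 45.0 kcal/mol. On the size of the gap, the blind forecast of 7.0 kcal/mol for the gap by which the nitro member would lie below the other, both barriers taken in electronic energy above the reactant at its lowest located minimum at ωB97M-V/def2-TZVP//B3LYP-D3(BJ)/def2-SVP in the gas phase, came out 2.4 kcal/mol too large. Set side by side, the barrier in electronic energy above the reactant at its lowest located minimum at ωB97M-V/def2-TZVP//B3LYP-D3(BJ)/def2-SVP in the gas phase of the nitro member lies 4.6 kcal/mol below that of the hydrogen member. Alongside stands a second pair of barriers: the barrier in electronic energy above the reactant at its lowest located minimum at B3LYP-D3(BJ)/def2-SVP in the gas phase for the hydrogen member, 44.6 kcal/mol, is higher than that for the nitro member, 40.7 kcal/mol.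

Now to the transition state of each member. By bond order is meant the Wiberg bond order in the IAO basis, by charge the IAO charge, at B3LYP-D3(BJ)/def2-SVP. Along the path, the transition state is central in both members. Both bonds that form and break meet at C1, the carbon across the ring from the nitro group. For the bond to N4, C1-N4 at the transition state of the hydrogen member, 1.92 Å, is longer than that bond at the transition state of the nitro member, 1.79 Å. At the departing oxygen, C1-O2 at the transition state of the nitro member, 1.67 Å, is shorter than that bond at the transition state of the hydrogen member, 1.81 Å. C1-O2 and C1-N4 are about equally far along at the transition state of the hydrogen member.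

The charges on C1, N4 and O2 come next. At the ring carbon, the charge on C1 at the transition state of the hydrogen member, 0.22 e, is more negative than that at the transition state of the nitro member, 0.26 e. On the nitrogen, the charge on N4 at the transition state of the hydrogen member, -0.23 e, is more negative than that at the transition state of the nitro member, -0.19 e. On the oxygen, the charge on O2 at the transition state of the hydrogen member, -0.38 e, is more negative than that at the transition state of the nitro member, -0.35 e.

At the end of the step stand `O=CN(c1ccccc1)c1ccccc1` and `O=CN(c1ccccc1)c1ccc([N+](=O)[O-])cc1`, and the reaction energy in electronic energy between the separate, relaxed molecules of the two sides at ωB97M-V/def2-TZVP//B3LYP-D3(BJ)/def2-SVP in the gas phase for the hydrogen member, -17.8 kcal/mol, and that for the nitro member, -17.5 kcal/mol, are about the same.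

And the distance C1-O2 at the transition state, does it go with the barrier?

In this pair the lower barrier in electronic energy above the reactant at its lowest located minimum at ωB97M-V/def2-TZVP//B3LYP-D3(BJ)/def2-SVP in the gas phase goes with the shorter C1-O2 distance at the transition state.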